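In `CC(=O)[N-:2]/[N+:8](C)=[N:9]/C.COC[CH:7]=[CH2:4]>>COC[C@H:7]1[N:2](C(C)=O)[N:8](C)[N:9](C)[CH2:4]1`, the bonds to be made are N9-C4 and N2-C7. The step drawn here, read from left to right, is a 1,3-dipolar cycloaddition of an azimine to an alkene. The azimine `C/[N:9]=[N+:8](\C)[N-:2]C(C)=O` is an open chain of three nitrogen atoms, N2, N8 and N9. N2 carries an acetyl group and a formal negative charge. N8, the middle atom, carries a methyl group and a formal positive charge. N9 carries a methyl group and is joined to N8 by a double bond. The alkene `[CH2:4]=[CH:7]COC` has its double bond between C4 and C7: C4 is a methylene end, and C7 holds one hydrogen and the methoxymethyl group. N9-C4 forms at the methylene end, and N2-C7 forms at the carbon bearing the methoxymethyl group. N9-N8 drops to a single bond, and C4-C7 drops to a single bond. The product `COC[C@@H:7]1[CH2:4][N:9](C)[N:8](C)[N:2]1C(C)=O` is an uncharged ring of five atoms, three nitrogens and two carbons, in the sequence N2, N8, N9, C4, C7. C7 is a stereocentre in this ring, drawn as one configuration. The barriers told here are electronic energies, all at B3LYP-D3(BJ)/def2-SVP; the structures are the gas-phase ones throughout, and a solvent model is laid on them in single-point calculations; as its zero a barrier has the separated molecules. For this step a barrier of 3.6 kcal/mol in the gas phase stands beside one of 8.1 kcal/mol in a conductor-like polarizable continuum model of acetonitrile: a change of +4.5 kcal/mol. In the class as counted, 203 steps, eight of ten shifts lie from +1.7 kcal/mol to +6.3 kcal/mol, around a median of +4.1 kcal/mol; this step is one of the counted; it lies within that span. For a further step that belongs to this class, the barrier in the gas phase plus 4.1 kcal/mol serves as the estimate of the one in the conductor-like model of acetonitrile, plus or minus 2.4 kcal/mol, the farthest that the span runs from its median; what the margin covers is the shift's spread among the counted steps, not a model's error; with 2.4 kcal/mol of margin on 4.1 kcal/mol, eight cases of ten share the sign of the shift, while its size runs from +1.7 kcal/mol to +6.3 kcal/mol. This step's barrier by the rule is 3.6 kcal/mol plus 4.1 kcal/mol, which is 7.7 kcal/mol; in the conductor-like model of acetonitrile the calculation finds 8.1 kcal/mol; the gap, 0.4 kcal/mol, lies inside the margin; with nothing added the gap would be 4.5 kcal/mol. This step's gas-phase barrier is better taken from ωB97M-V/def2-TZVP, which on the same geometries gives 12.2 kcal/mol.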